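At the reactant end of the path every bond still stands as drawn on the left. The whole step reads `[CH2:7]=[S+:1][O-:3].c1cncc([C:2]#[CH:5])c1>>c1cncc([C:2]2=[CH:5][O:3][S:1][CH2:7]2)c1`.

The step drawn here, read from left to right, is a 1,3-dipolar cycloaddition of a sulfine (a thiocarbonyl oxide) to an alkyne.

What are the two molecules on the left? One is the sulfine, a chain of three heavy atoms: the methylene carbon C7, doubly bonded to S1, and O3, singly bonded to S1. As drawn, S1 carries a formal positive charge and O3 a formal negative charge. The other is a terminal alkyne: C2 and C5 are joined by a triple bond, C5 bears one hydrogen, and C2 bears a pyridine ring.

What sits on the reacting atoms? C7 bears two hydrogens beside its bond to S1. S1 is bonded to C7 and O3 and to nothing else, and O3 is bonded to S1 alone. On the alkyne, the hydrogen is the one substituent of C5. The pyridine ring is the one substituent of C2, and it is joined there through a ring carbon separated from the ring nitrogen by one ring carbon. That ring is the one group other than hydrogen on any reacting atom.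

Which bonds form? Two: C7-C2 forms and O3-C5 forms. Each end of the sulfine thus meets one alkyne carbon, the carbon end going to the ring-bearing C2 and the oxygen end to the hydrogen-bearing C5.

Which bonds are lost? None is marked as breaking: the three atoms of the sulfine stay linked, and so do the two alkyne carbons. C7-S1 drops to a single bond. C2-C5 drops to a double bond. S1-O3 is drawn as a single bond on both sides.

What stands at the right-hand end? A single molecule with a ring running through C2, C5, O3, S1 and C7. C2 keeps the pyridine ring and is doubly bonded to C5, which keeps its hydrogen and now carries O3. C7 keeps its two hydrogens and links S1 to C2. The drawn product has no formal charges.

What do the reacting atoms form between these two ends? At the saddle point C7, S1, O3, C5 and C2 form a ring of five atoms.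

Energies are electronic, at B3LYP-D3(BJ)/def2-SVP in the gas phase, counted from the complex of the two partners; how far a bond has come means the share made of its change in Wiberg bond order between the path's two ends. 19.6 kcal/mol up to the saddle point, -59.4 kcal/mol from end to end of the path. At the saddle point C7-C2 measures 2.30 Å (bond order 0.31) and O3-C5 measures 2.03 Å (bond order 0.36). 31%: so far, on the mean, the two forming bonds have come at the saddle point; over 405 steps of the class, computed alike, the median is 30%, and the middle eight tenths run from 28% to 31%: this step lies at the upper edge of that span, within a point of its end. Cut in two at their median reaction energy, -57.5 kcal/mol, these steps stand so: the more downhill half has its saddle points at a median of 29%, the other half at 30%: within a point of each other: in this class the two halves do not part; this step is of the more downhill half. Its class beside two others computed alike, in the order of their median reaction energies; each gives that median and the median of how far the bonds have come at the saddle points: this step's class, 405 steps: -57.5 kcal/mol, 30%; a [3,3]-sigmatropic rearrangement of an allylic imidate to an amide (the Overman type), 90 steps: -19.1 kcal/mol, 45%; a 1,5-electrocyclisation of a vinyldiazo compound to a 3H-pyrazole, 58 steps: -2.4 kcal/mol, 41%. Eight of ten or more of the steps of this step's class keep within 2 points of its median; allow for as much on a next step of the class. Oxidised sulfur needs a larger basis than def2-SVP. On the same geometries the more reliable ωB97M-V/def2-TZVP gives this step a barrier of 27.7 kcal/mol and a reaction energy of -47.5 kcal/mol. At ωB97M-V/def2-TZVP the median reaction energy for this step's class would be about -50 kcal/mol in place of -57.5 kcal/mol. At ωB97M-V/def2-TZVP the median reaction energy for the 1,5-electrocyclisation of a vinyldiazo compound to a 3H-pyrazole would be about -9 kcal/mol in place of -2.4 kcal/mol.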